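`C[CH:7]([NH2:5])[CH2:4][CH:1]=O`

What does one extra methyl group on C7 do to a step in which C7 gives up its nitrogen?

The two reactions are `C[CH:7]([NH2:5])[CH2:4][CH:1]=O>>C[CH:7]=[CH2:4].O=[CH:1][NH2:5]` and `C[C:7](C)([NH2:5])[CH2:4][CH:1]=O>>C[C:7](C)=[CH2:4].O=[CH:1][NH2:5]`. In each reactant, C7 carries the amino nitrogen N5 and is bonded to the methylene carbon C4, which holds the aldehyde carbon C1. In the products, N5 sits on C1 as part of `[NH2:5][CH:1]=O`, and C7 and C4 make up an alkene. Three bonds change as drawn: N5-C1 forms, C4-C1 breaks, C7-N5 breaks. The four reacting atoms form a ring of four at the saddle point.

Where does the change sit? In the hydrogen member, C7 bears a hydrogen; in the methyl member, a methyl group takes that place. C7 is itself a reacting atom, the one that gives up N5.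

How high is the barrier in each member? A word on conventions: unless something else is named, an energy here is an electronic energy at B3LYP-D3/TZVP in the gas phase, and a barrier is counted from the reactant as the data set optimised it on its own. The energies are the RGD1 data set's own, at B3LYP-D3/TZVP; the set assigned each saddle point to its reaction with a trained classifier and reports no path followed from any of them at a DFT level; bond orders and charges are ours, at B3LYP-D3(BJ)/def2-SVP on the data set's geometries. The calculation gives this effect of the swap: going from the hydrogen member to the methyl member lowers the barrier in electronic energy at B3LYP-D3/TZVP in the gas phase (above the reactant as the data set optimised it on its own) by 4.4 kcal/mol, from 56.7 kcal/mol to 52.3 kcal/mol.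

What does the transition state look like in each member? For the quantities used below, the charges are IAO charges and the bond orders are of Wiberg's kind, in the IAO basis, at B3LYP-D3(BJ)/def2-SVP on the data set's geometries. On its position, the transition state is central in both members.

The changed group stands on C7. What charge does that atom carry? According to the calculation, the charge on C7 at the transition state of the hydrogen member, 0.05 e, is more negative than that at the transition state of the methyl member, 0.21 e.

The bond at C7 that breaks is C7-N5. How does it compare with the other breaking bond, C4-C1? In the hydrogen member, C7-N5 is further along than C4-C1 at the transition state of the hydrogen member. In the methyl member the calculation finds that at the transition state of the methyl member, C4-C1 is less advanced than C7-N5.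

And the new bond, N5-C1, set against C4-C1? The calculation finds that N5-C1 is further along than C4-C1 at the transition state of the hydrogen member, and at the transition state of the methyl member, N5-C1 is further along than C4-C1.

How far has C4-C1 itself come in the two members? By the computed bond orders, the share of its change in bond order that C4-C1 has made at the transition state of the hydrogen member, 43%, is larger than that at the transition state of the methyl member, 37%.

What stays put between the two saddle points? The calculation finds that the two members are about the same in the share of its change in bond order that N5-C1 has made, the share of its change in bond order that C7-N5 has made, the charge on C1, the charge on C4 and the charge on N5, all at the transition state.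

What of the energies of the products against those of the reactants? The calculation finds that the reaction energy in electronic energy at B3LYP-D3/TZVP in the gas phase (between the molecules of the two sides, each as the data set optimised it on its own) for the hydrogen member, 2.8 kcal/mol, is higher than that for the methyl member, 0.5 kcal/mol.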